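`C1CC1[C:9]#[N+:8][O-:3].CCOC(=O)[C:4]#[CH:1]`

Let us put the ring of five atoms on the board: C1, C4, O3, N8 and C9, the atoms in which the bonds change. They come from two molecules, and the reaction as drawn is `C1CC1[C:9]#[N+:8][O-:3].CCOC(=O)[C:4]#[CH:1]>>CCOC(=O)[c:4]1[o:3][n:8][c:9](C2CC2)[cH:1]1`. As drawn, from left to right, this step is a 1,3-dipolar cycloaddition of a nitrile oxide to an alkyne.

We start with the molecule on the left, `[O-:3][N+:8]#[C:9]C1CC1`. Its chain runs C9, N8, O3. C9 is triply bonded to N8, N8 carries the formal plus charge and O3 the formal minus charge, and C9 also bears a three-membered carbon ring. The second molecule, `[CH:1]#[C:4]C(=O)OCC`, has a triple bond between C1 and C4. C1 carries a hydrogen, and C4 carries the ester group.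

Now we read across to `CCOC(=O)[c:4]1[cH:1][c:9](C2CC2)[n:8][o:3]1`. Two new bonds close the ring: C9-C1 forms and O3-C4 forms. N8 stays bonded to O3, C9 to N8 and C1 to C4, all of them now inside the ring. On the left, C9-N8 and C1-C4 are drawn as triple bonds; on the right, each is a ring bond. The three-membered ring stays on C9 and the ester group stays on C4, with C1 and its hydrogen between those two ring atoms.

So two bonds have to form on this path, and we want to follow them from the reactant end. We fix our conventions on the board. Here energies are given in electronic energy at B3LYP-D3(BJ)/def2-SVP in the gas phase and a barrier is counted from the complex of the two partners, unless something else is named. For the bonds, bond orders are Wiberg bond orders in the IAO basis and charges are IAO charges.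

Where on the stretch of bond change does the transition state lie? 22% of the stretch of the path in which the bonds change lies before the transition state. We read C9-C1 and O3-C4 at that place. 22% of the way along the stretch of the path in which the bonds change, the electronic energy at B3LYP-D3(BJ)/def2-SVP in the gas phase lies 15.5 kcal/mol above the complex of the two partners; C9-C1 measures 2.15 Å (bond order 0.29), O3-C4 measures 2.43 Å (0.16).

How far have the two forming bonds come at the transition state, as a pair? The two forming bonds have made 18% of their change in bond order at the transition state, on average: by that measure (under 40% early, over 60% late) it is early; where it lies on the way, in per cent of the stretch, is another measure.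

And how high is the barrier of this step? The calculation gives a barrier that comes to 15.5 kcal/mol above the complex of the two partners, in electronic energy at B3LYP-D3(BJ)/def2-SVP in the gas phase. Beside it we write a barrier that comes to 17.1 kcal/mol above the complex of the two partners, in electronic energy at ωB97M-V/def2-TZVP//B3LYP-D3(BJ)/def2-SVP in the gas phase.

Do C9-C1 and O3-C4 change together, or one after the other? Along the path O3-C4 lags behind C9-C1. We mark each bond's own midpoint on the stretch: C9-C1 reaches half of its change at 41% of the stretch of the path in which the bonds change, and O3-C4 reaches half of its change at 61% of that stretch. The path runs in one stage.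

We take C9-C1 and O3-C4 once more. 50% of the way along the stretch of the path in which the bonds change, the electronic energy at B3LYP-D3(BJ)/def2-SVP in the gas phase lies 1.0 kcal/mol above the complex of the two partners; C9-C1 measures 1.74 Å (bond order 0.79), O3-C4 measures 2.20 Å (0.45). The point at 50% of that stretch is not the path's end: its energy stands 77.8 kcal/mol above the minimum at the product end of the path. The step as a whole comes with a -76.8 kcal/mol reaction energy between the minima at the two ends of the path, in electronic energy at B3LYP-D3(BJ)/def2-SVP in the gas phase.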